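What barrier does the step `C/[N+:6]([CH2-:4])=[CH:5]/[C:7](C)=O.N#CC[CH:2]=[CH2:9]>>C[N:6]1[CH2:4][CH2:9][C@@H:2](CC#N)[C@@H:5]1[C:7](C)=O` face, and how is the top of that barrier built?

At first sight of the structures, the forecaster reasoned that the acetyl group on C5 would drain charge from that carbon. It reasoned that C4 would then be the nucleophilic end of the molecule.

As drawn, from left to right, this step is a 1,3-dipolar cycloaddition of an azomethine ylide to an alkene. Partner A is `[CH2-:4]/[N+:6](C)=[CH:5]\[C:7](C)=O`, which bears C4, C5, N6 and C7, and partner B is `[CH2:9]=[CH:2]CC#N`, which bears C2 and C9.

The drawn structures give the atoms their roles. In partner A, N6 carries a methyl group and a formal positive charge, while C4 is a methylene end with a formal negative charge. C5 is doubly bonded to N6 and holds the acetyl group through C7. Partner B is a terminal alkene: C9 is its methylene end, and C2 carries the cyanomethyl arm. Two carbon-carbon bonds form, C4-C9 and C5-C2, and the product as drawn holds a five-membered ring with one nitrogen. C2-C9 is drawn double in partner B and single in the product, so it drops to a single bond, as does the C5-N6 double bond of partner A.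

The forecaster judged that the unsubstituted C9 would be the more accessible and slightly more electrophilic end of the alkene. It reasoned that C4 meeting C9 would be the favourable pairing. It expected a shorter C4-C9 and a longer C5-C2 at the transition state.

The forecaster reasoned that the cyanomethyl group would activate the alkene only weakly. It expected a mediocre frontier-orbital match. It also expected the acetyl-stabilized partner to be less reactive than an unstabilized one. The forecaster concluded that both points would weigh on the barrier. The forecaster pictured both forming bonds as still long at the transition state. It expected the ring to be distant from its final geometry. The forecaster concluded that the transition state would be central.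

Now the geometry. The transition state in question has the endo shape, with the acetyl carbonyl group s-cis to the C5-N6 double bond. In the calculation, the path has a single stage.

The optimised structure has C4-C9 at 2.17 Å at the transition state. The forecast of 2.18 Å for C4-C9 is 0.01 Å longer than the calculated value and counts as a hit.

Across the other pair of atoms the structure has C5-C2 at 2.55 Å. The forecast of 2.48 Å for C5-C2 is 0.07 Å shorter than the calculated value and counts as a hit.

C4-C9 at the transition state, 2.17 Å, is shorter than C5-C2, 2.55 Å. The finished ring has C4-C9 at 1.54 Å at the product end of the path and C5-C2 at 1.58 Å.

The bonds themselves come next, and charges are IAO charges and bond orders are Wiberg bond orders in the IAO basis, at B3LYP-D3(BJ)/def2-SVP. The two new contacts show C4-C9 with a bond order of 0.40 at the transition state and C5-C2 with a bond order of 0.23. Among the bonds already present, the structure shows C2-C9 with a bond order of 1.56, C5-C7 with a bond order of 1.16 and C4-N6 with a bond order of 1.34.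

Counted as progress, C4-C9 stands at 39% of its change in bond order, and C5-C2 stands at 23% of its change in bond order. On average the two forming bonds stand at 31% of their change in bond order. On the position along the path, the blind forecast that the transition state would be central does not hold: this is an early transition state.

Between the partners, partner A has given up 0.08 e of charge at the transition state, and partner B has taken up 0.08 e of charge at the transition state.

Energies come next, and barriers are counted from the separated molecules; unless something else is named they are given in electronic energy, in the gas phase, at ωB97M-V/def2-TZVP//B3LYP-D3(BJ)/def2-SVP.

The cost of reaching this geometry appears as an electronic distortion energy of partner A of 11.4 kcal/mol at B3LYP-D3(BJ)/def2-SVP in the gas phase. Its counterpart is an electronic distortion energy of partner B of 9.2 kcal/mol at B3LYP-D3(BJ)/def2-SVP in the gas phase. Against these two stands an electronic interaction energy of -21.9 kcal/mol between the two distorted partners at the transition state at B3LYP-D3(BJ)/def2-SVP in the gas phase.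

For the whole step the calculation gives a reaction energy of -59.2 kcal/mol in electronic energy between the separate, relaxed molecules of the two sides at ωB97M-V/def2-TZVP//B3LYP-D3(BJ)/def2-SVP in the gas phase.

The height of the climb is a barrier in electronic energy above the separated molecules at ωB97M-V/def2-TZVP//B3LYP-D3(BJ)/def2-SVP in the gas phase that comes to 3.6 kcal/mol. The blind forecast of 16.0 kcal/mol for the barrier in electronic energy above the separated molecules at ωB97M-V/def2-TZVP//B3LYP-D3(BJ)/def2-SVP in the gas phase lies 12.4 kcal/mol over the calculated value.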